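Two new bonds have to be made in `CC(C)/[CH:9]=[S+:8]/[O-:1].CS/[CH:7]=[CH:3]/C>>CS[C@@H:7]1[O:1][S:8][C@@H:9](C(C)C)[C@H:3]1C`: C9-C3 and O1-C7. The two partners are `CC(C)/[CH:9]=[S+:8]/[O-:1]` and `C/[CH:3]=[CH:7]/SC`. C9 is the carbon of the sulfine, bonded to S8 and bearing the isopropyl group, and O1 is the oxygen on S8. On the alkene, C3 bears the methyl group and C7 bears the methylthio group, and the two are joined by the drawn double bond. The three atoms C9, S8 and O1 form one side of the new ring, and C3 and C7 form the other. In the drawn product C9-S8 drops to a single bond, and C3-C7 drops to a single bond as well. The formal charges drawn on S8 and O1 are absent from `CS[C@@H:7]1[O:1][S:8][C@@H:9](C(C)C)[C@H:3]1C`. This product is a five-membered ring of one sulfur, one oxygen and three carbon atoms. The isopropyl group stays on C9, the methyl group on C3 and the methylthio group on C7, which now also carries O1.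

As drawn, from left to right, this step is a 1,3-dipolar cycloaddition of a sulfine (a thiocarbonyl oxide) to an alkene. This sulfine has two forms, and this step starts from the one with the larger group on carbon across from the oxygen; its barrier and reaction energy count from that form alone.

At the transition state the reacting atoms form a ring of five atoms, and its shape is endo, with the methyl group as the reference group on the alkene. For the path itself, unless something else is named, an energy here is an electronic energy at B3LYP-D3(BJ)/def2-SVP in the gas phase and a barrier is counted from the complex of the two partners. By bond order is meant the Wiberg bond order in the IAO basis. Where does the transition state lie? 41% of the stretch of the path in which the bonds change lies before the transition state. The atoms to watch on the way there are C9, C3, O1 and C7. 24% of the way along the stretch of the path in which the bonds change, the electronic energy at B3LYP-D3(BJ)/def2-SVP in the gas phase lies 11.6 kcal/mol above the complex of the two partners; C9-C3 measures 2.32 Å (bond order 0.22), O1-C7 measures 2.55 Å (0.11).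

How high does the saddle point stand? The transition state comes with a barrier of 14.4 kcal/mol above the complex of the two partners, in electronic energy at B3LYP-D3(BJ)/def2-SVP in the gas phase. Beside it stands a barrier of 21.1 kcal/mol above the complex of the two partners, in electronic energy at ωB97M-V/def2-TZVP//B3LYP-D3(BJ)/def2-SVP in the gas phase. Which of the two new bonds has come further at that point? C9-C3 is further along than O1-C7 at the transition state. How far have C9-C3 and O1-C7 come at the transition state? At the transition state the two forming bonds stand, on average, at 37% of their change in bond order; under 40% counts as early and over 60% as late, so it is early; the per cent of the stretch measures something else, the place on the way.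

Do C9-C3 and O1-C7 change together or one after the other? Along the path O1-C7 lags behind C9-C3. Where does each of the two bonds reach its midpoint? C9-C3 is half changed at 41% of the stretch of the path in which the bonds change, and O1-C7 is half changed at 66% of that stretch. The path has a single stage.

The next atoms to look at are again C9, C3, O1 and C7. 49% of the way along the stretch of the path in which the bonds change, the electronic energy at B3LYP-D3(BJ)/def2-SVP in the gas phase lies 13.0 kcal/mol above the complex of the two partners; C9-C3 measures 1.91 Å (bond order 0.64), O1-C7 measures 2.33 Å (0.32). At 49% of that stretch the path is not yet at its end: the energy there lies 44.5 kcal/mol above the minimum at the product end of the path. The step has a reaction energy that comes to -31.5 kcal/mol between the minima at the two ends of the path, in electronic energy at B3LYP-D3(BJ)/def2-SVP in the gas phase. Oxidised sulfur needs a larger basis than def2-SVP. With the geometries unchanged, a better level, ωB97M-V/def2-TZVP, gives this step a reaction energy of -26.6 kcal/mol.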